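I start with the groups that flank the turning bond, and I want both drawings in front of me. Molecule A is `[cH:5]1[c:7](-[n:8]2[c:9](c(C(=O)Nc3ccc4c(cccc4)n3)n[n:6]2)[CH3:1])[c:4]([C:2](=O)C)ccc1`, and molecule B is `n1([c:13]([C:12](=O)O)[c:16]([n:17]c1CCC)-[n:14]1[c:11]([CH3:10])cc[c:15]1C)Cc1ccc(cc1)-c1ccccc1-c1n[nH]nn1`. I read the ends of each axis first. In molecule A, N8 belongs to a triazole ring and C7 to a benzene ring. In molecule B, N14 belongs to a pyrrole ring and C16 to an imidazole ring. In each the step is the passage of two joined aromatic rings through one plane. I note what is alike. Each axis runs from a ring nitrogen to a ring carbon, and each has a carbonyl group on one flank. I note what differs. Molecule A joins a six-membered ring to a five-membered ring, while molecule B joins two five-membered rings. Its carbonyl belongs to a carboxylic acid, and the one in molecule A belongs to a ketone. OrbMol v2 (a neural network potential) provided both energies and geometries. I take molecule A now, and I look at C7, bonded to C4 and C5, and at N8, bonded to C9 and N6. Of the four atoms beside the axis of molecule A, C4 bears an acyl carbon, C5 bears a hydrogen, C9 bears a methyl group and N6 is bare. At the saddle point C9 of molecule A faces C5 and N6 faces C4. The twist about N8-C7 of molecule A reads 2° in the transition state, against about 65° in the form it leaves and about 65° in the form it reaches. H1 belongs to the methyl group on C9, and H5 sits on C5. Where C9 of molecule A passes C5, H1···H5 closes to 2.09 Å at the saddle point. That C2-C4 bond carries the ketone. A turn about C2-C4 of molecule A comes with the motion. Counting starts at the starting minimum, in gas-phase electronic energy. The path of molecule A passes through a saddle point 6.9 kcal/mol above the start for molecule A. A single starting conformer stands behind each barrier. The end minus the start of molecule A comes to 0.3 kcal/mol, and the two count as level. The potential was built to copy ωB97M-V/def2-TZVPD. I turn to molecule B, where N14 is bonded to C11 and C15, and C16 to C13 and N17. Around N14-C16 of molecule B, C13 bears an acyl carbon, N17 is bare, C11 bears a methyl group and C15 bears a methyl group. At the transition state C11 of molecule B faces N17 and C15 faces C13. The angle between the two ring planes of molecule B reads 1° at the saddle point, against about 80° in the form it leaves and about 65° in the form it reaches. H10 belongs to the methyl group on C11. Where C11 of molecule B passes N17, H10···N17 closes to 2.54 Å at the saddle. That C13-C12 bond ties the acid group to the imidazole ring. C13-C12 of molecule B turns as well on the way. I read off a climb of 16.9 kcal/mol to the saddle point for molecule B. The end of molecule B lies 2.8 kcal/mol above the start. Each molecule has a single computed saddle point here, and more may exist. I look past the axis once again. These molecules differ in more than the groups next to the axis. Molecule A carries an amide that links its triazole ring to a quinoline. Molecule B carries a propyl group on its imidazole ring, and a biphenyl unit with a tetrazole ring hangs from a ring nitrogen there. Which of the two barriers stands higher? The barrier of molecule B is 10.0 kcal/mol higher than that of molecule A.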